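Trust only what can be checked, and check the structures first. At the reactant end of the path every bond stands as drawn on the left of this reaction: `C[N+:9](C)(C)[N-:1][C:6](=[O:5])[c:4]1cccc([N+](=O)[O-])c1>>C[N:9](C)C.O=[N+]([O-])c1ccc[c:4]([N:1]=[C:6]=[O:5])c1`. The step drawn here, read from left to right, is a Curtius-type rearrangement of an N-acyl aminimide, the carbon group passing from the acyl carbon to nitrogen as the tertiary amine leaves.

Read the left side atom by atom. N9 carries three methyl groups and a formal positive charge. N1 carries a formal negative charge and is bonded to N9 and to the carbonyl carbon C6. C6 holds O5 and the ring carbon C4. The ring is six-membered and carries a nitro group. Read the right side the same way: N9 stands in the tertiary amine `C[N:9](C)C`, while `[O:5]=[C:6]=[N:1][c:4]1cccc([N+](=O)[O-])c1` has N1 bonded to C4 and to C6. C6 also keeps O5. As drawn, C4-N1 forms, while C4-C6 and N1-N9 break. C6-N1 rises to a double bond.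

The drawing stops there; everything past it needs a calculation, and a sceptic fixes the terms of that calculation ahead of any figure. What follows is electronic energy at B3LYP-D3(BJ)/def2-SVP in the gas phase wherever nothing else is named, with each barrier counted from the minimum at the reactant end of the path. Bond orders are Wiberg bond orders in the IAO basis and charges are IAO charges.

What do C4-N1, C4-C6 and N1-N9 look like at a point on the climb? 26% into the stretch of the path in which the bonds change, the electronic energy at B3LYP-D3(BJ)/def2-SVP in the gas phase stands at 30.9 kcal/mol above the minimum at the reactant end of the path; C4-N1 is 2.08 Å long (bond order 0.15), C4-C6 is 1.58 Å long (0.79), N1-N9 is 1.93 Å long (0.57).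

Where, then, does the transition state lie? The transition state lies at 43% of the stretch of the path in which the bonds change. And how high does it stand? The calculation gives a 38.0 kcal/mol barrier in electronic energy above the minimum at the reactant end of the path at B3LYP-D3(BJ)/def2-SVP in the gas phase. Beside it stands a 41.5 kcal/mol barrier in electronic energy above the minimum at the reactant end of the path at ωB97M-V/def2-TZVP//B3LYP-D3(BJ)/def2-SVP in the gas phase. How far have the bond changes come at that saddle point? Judged by how far the bond changes have come at the transition state, 50% on average (under 40% early, over 60% late), the transition state is central; the per cent of the stretch says where it lies on the way, which is another measure.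

N1-N9 is the bond to press on. Do the bonds change together, or does N1-N9 move ahead of C4-N1? Along the path N1-N9 changes before C4-N1. And does C4-C6 keep pace with N1-N9? Along the path C4-C6 lags behind N1-N9. At what point of the stretch is N1-N9 half changed? N1-N9 is half changed at 31% of the stretch of the path in which the bonds change. At the transition state itself, how do C4-N1 and N1-N9 compare? At the transition state, C4-N1 is less advanced than N1-N9. And N1-N9 against C4-C6? At the transition state, N1-N9 is further along than C4-C6. The path runs in one stage.

Past the saddle point, C4 is still the atom to test: which neighbour does it hold, C6 or N1? 97% into the stretch of the path in which the bonds change, the electronic energy at B3LYP-D3(BJ)/def2-SVP in the gas phase stands at 1.3 kcal/mol below the minimum at the reactant end of the path; C4-N1 is 1.42 Å long (bond order 0.96), C4-C6 is 2.11 Å long (0.06), N1-N9 is 2.69 Å long (0.01). At 97% of that stretch the path is not yet at its end: the energy there lies 24.9 kcal/mol above the minimum at the product end of the path. The step as a whole comes to a -26.2 kcal/mol reaction energy in electronic energy between the minima at the two ends of the path at B3LYP-D3(BJ)/def2-SVP in the gas phase.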